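`O[CH:9]=[CH2:7].C#C[C:4](=O)[CH:2]=C`

The ring of atoms in which the bonds change has four members at the saddle point: C9, C7, C4 and C2. They come from two molecules, drawn here with their product: `O[CH:9]=[CH2:7].C#C[C:4](=O)[CH:2]=C>>C#C[C:4](=O)[CH2:7][CH:9](O)[CH:2]=C`.

The steps classed with this one are steps that start from two molecules, taken from a public data set and computed anew; they share one pattern of bonds with it: two carbon-carbon bonds form, a carbon-carbon bond breaks and a carbon-carbon double bond becomes a single bond. Membership goes by the changing bonds and by which of them share an atom, not by what else the molecules bear; the largest member has 10 non-hydrogen atoms.

What are the two molecules? One is ethenol. C9 bears the hydroxyl group and one hydrogen, C7 bears two hydrogens, and a double bond joins the two carbons. The other is a ketone with an ethynyl group and a vinyl group on its carbonyl carbon C4. C2 is the vinyl carbon bonded to C4; it bears one hydrogen and a double bond to a terminal methylene carbon.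

Which bonds change? C4-C2 breaks, and the ketone parts between its carbonyl carbon and its vinyl group. In the same step C7-C4 forms and C9-C2 forms, and C9-C7 drops to a single bond.

What is new in the product? It is an open chain in which the two carbons of ethenol stand between C4 and C2. C7 is now a methylene group between C4 and C9. C9 bears the hydroxyl group, one hydrogen, C7 and C2. C4 bears C7 in place of C2, and C2 bears C9 in place of C4.

In this class two molecules meet at the saddle point; level, geometries and harmonic frequencies: B3LYP-D3(BJ)/def2-SVP; ideal gases, 298.15 K, 1 atm each; barriers count from the separated molecules. Zero-point energy, thermal enthalpy and entropy all change on the way up; the first two changes, and minus the temperature times the third, make the electronic barrier a free energy of activation. For this step the calculation gives 59.0 kcal/mol in electronic energy and 72.6 kcal/mol in free energy: its correction is +13.6 kcal/mol. The entropy term alone comes to +13.8 kcal/mol: at the saddle point two molecules move as one unit, and free motion has turned into vibration. 186 steps counted for the class: a median correction of +13.8 kcal/mol, four in five between +12.2 kcal/mol and +15.2 kcal/mol; this step's correction lies inside that range. A margin of 1.6 kcal/mol around the electronic barrier plus 13.8 kcal/mol took in at least four in five of these steps: keep it for a further step. 59.0 kcal/mol plus 13.8 kcal/mol makes 72.8 kcal/mol; computed: 72.6 kcal/mol; the gap, 0.2 kcal/mol, lies inside the margin.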